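`C/[N:8]=[N+:1](\C)[N-:4]C(=O)C(F)(F)F.Br[C:2]#[CH:3]`

One group separates the two reactions: N4 carries a trifluoroacetyl group in `C/N=[N+](\C)[N-]C(=O)C(F)(F)F` and a 3-fluorophenyl group in `C/N=[N+](\C)[N-]c1cccc(F)c1`. Everything else is shared, including the partner `C#CBr`. For the trifluoroacetyl member the step is drawn as `C/[N:8]=[N+:1](\C)[N-:4]C(=O)C(F)(F)F.Br[C:2]#[CH:3]>>C[N:8]1[N:1](C)[N:4](C(=O)C(F)(F)F)[CH:3]=[C:2]1Br`, and the 3-fluorophenyl member is drawn the same way. Two bonds form, N8-C2 and N4-C3, and they close a ring of five atoms. N8-N1 drops to a single bond. C2-C3, drawn triple in the partner, is drawn double in the product. The varied group therefore stands directly on an atom that gains a bond.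

What has to be known? How high is each barrier, and what happens to the two new bonds at each transition state? Any comparison of energies needs its terms fixed: unless something else is named, an energy here is an electronic energy at ωB97M-V/def2-TZVP on geometries from B3LYP-D3(BJ)/def2-SVP in the gas phase, and a barrier is counted from the separated molecules. With those terms in place, the first question has an answer in the calculation: going from the trifluoroacetyl member to the 3-fluorophenyl member raises the barrier in electronic energy above the separated molecules at ωB97M-V/def2-TZVP//B3LYP-D3(BJ)/def2-SVP in the gas phase by 3.0 kcal/mol, from 11.9 kcal/mol to 14.9 kcal/mol.

A pair of barriers says nothing yet about the saddle points themselves, and those need a measure of their own: bond orders are Wiberg bond orders in the IAO basis, at B3LYP-D3(BJ)/def2-SVP. The changed group stands on N4. The bond to examine is N4-C3, and then its partner N8-C2. Is either one further along in a given member? N4-C3 and N8-C2 are about equally far along at the transition state of the trifluoroacetyl member, and at the transition state of the 3-fluorophenyl member, N8-C2 and N4-C3 are about equally far along. Where does each saddle point lie on the way from the reactants to the product? The transition state is early in both members. What do the shares of bond change look like when the members stand side by side? The two members are about the same in the mean share of their change in bond order that the two forming bonds have made, the share of its change in bond order that N8-C2 has made, the share of its change in bond order that N4-C3 has made and the synchronicity, all at the transition state.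

Where does each step end? The reaction energy in electronic energy between the separate, relaxed molecules of the two sides at ωB97M-V/def2-TZVP//B3LYP-D3(BJ)/def2-SVP in the gas phase for the trifluoroacetyl member, -66.3 kcal/mol, is lower than that for the 3-fluorophenyl member, -62.3 kcal/mol. One check remains: does the comparison of barriers hang on the method behind the energy? The barrier in electronic energy above the separated molecules at B3LYP-D3(BJ)/def2-SVP in the gas phase for the 3-fluorophenyl member, 11.2 kcal/mol, is higher than that for the trifluoroacetyl member, 5.9 kcal/mol.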